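Two small imines meet in this step: `N=[CH2:3].[H]/N=[CH:1]\[NH:9]C>>[H]/N=[CH:3]/[NH:9]C.N=[CH2:1]`. The carbon C3 belongs to `C=N`: it carries a doubly bonded nitrogen and two hydrogens, one of them H3. The carbon C1 belongs to `[H]/N=[CH:1]\[NH:9]C`: it carries a doubly bonded nitrogen, one hydrogen and N9, and N9 in turn carries a methyl group and one hydrogen. Comparing the two sides of the scheme, the methylamino group on C1 and H3 on C3 trade places. The bonds C1-H3 and N9-C3 form; the bonds C3-H3 and N9-C1 break. Neither carbon loses its doubly bonded nitrogen, and the methyl group stays on N9. C1 then carries two hydrogens, the former H3 among them, and C3 carries one hydrogen and N9. The products `[H]/N=[CH:3]/[NH:9]C` and `C=N` have the same connectivity as the two reactants. Four atoms take part in all of these changes, C1, H3, C3 and N9, and in the transition state they form a ring of four atoms.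

To follow the bonds along the path, two conventions are needed. Bond orders are Wiberg bond orders in the IAO basis. Unless something else is named, an energy here is an electronic energy at B3LYP-D3(BJ)/def2-SVP in the gas phase, and a barrier is counted from the complex of the two partners. The bonds to look at are C1-H3 and N9-C3, which form, and C3-H3 and N9-C1, which break. 1% into the stretch of the path in which the bonds change, the electronic energy at B3LYP-D3(BJ)/def2-SVP in the gas phase stands at 18.2 kcal/mol above the complex of the two partners; C1-H3 is 2.45 Å long (bond order 0.00), N9-C3 is 2.20 Å long (0.14), C3-H3 is 1.10 Å long (0.93), N9-C1 is 1.40 Å long (1.07).

Do the four bonds change together or one after the other? Along the path N9-C3 changes before C1-H3, and along the path N9-C3 changes before N9-C1. Along the path C3-H3 lags behind N9-C3. Along the path C3-H3 and C1-H3 change together. N9-C3 reaches half of its change at 33% of the stretch of the path in which the bonds change, and C1-H3 reaches half of its change at 63% of that stretch. C3-H3 reaches half of its change at 59% of that stretch, and N9-C1 reaches half of its change at 72% of that stretch. The path runs in two stages through a single transition state, with no minimum between them.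

Where does the transition state lie? The transition state comes at 61% of the stretch of the path in which the bonds change, and judged by how far the bond changes have come, the transition state is central. For the climb to the transition state, the calculation finds a barrier in electronic energy above the complex of the two partners at B3LYP-D3(BJ)/def2-SVP in the gas phase that comes to 72.6 kcal/mol, alongside a barrier in electronic energy above the complex of the two partners at ωB97M-V/def2-TZVP//B3LYP-D3(BJ)/def2-SVP in the gas phase that comes to 76.6 kcal/mol. Which bonds have come further at the transition state? N9-C3 is further along than C1-H3 at the transition state, N9-C3 is further along than N9-C1 at the transition state, and at the transition state, C3-H3 is further along than N9-C1. The same four labelled bonds, C1-H3, N9-C3, C3-H3 and N9-C1, are the ones to read at the saddle point. 61% into the stretch of the path in which the bonds change, the electronic energy at B3LYP-D3(BJ)/def2-SVP in the gas phase stands at 72.6 kcal/mol above the complex of the two partners; C1-H3 is 1.53 Å long (bond order 0.38), N9-C3 is 1.53 Å long (0.84), C3-H3 is 1.53 Å long (0.39), N9-C1 is 1.56 Å long (0.79). At 61% of that stretch the path is not yet at its end: the energy there lies 76.4 kcal/mol above the minimum at the product end of the path. The calculation gives a -3.8 kcal/mol reaction energy in electronic energy between the minima at the two ends of the path at B3LYP-D3(BJ)/def2-SVP in the gas phase.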